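At the reactant end of the path, before any bond has started to change, the molecule is `N#Cc1ccc([C@H:4]2[CH:7]=[CH:9][O:6]2)cc1`. Its small ring holds four atoms: C4, C7, C9 and O6. C7 and C9 share a double bond inside that ring. O6 links C9 to C4 by two single bonds, and a single bond between C4 and C7 closes the ring. Outside it stands a benzene ring, attached at C4.

Where does the path end? It ends at `N#Cc1ccc(/[CH:4]=[CH:7]/[CH:9]=[O:6])cc1`. The small ring is absent here: C4, C7, C9 and O6 form an open chain on the benzene ring, and this chain ends in an aldehyde group. The step drawn here, read from left to right, is a four-electron ring opening of a 2H-oxete.

What stands on the atoms that take part? C4 carries one hydrogen and the benzene ring, and in the reactant it is a stereocentre, drawn as one of its two mirror forms. C7 carries one hydrogen, and so does C9. O6 carries nothing beyond its two ring bonds. The cyano group stands on the benzene ring at the position opposite C4, which places it outside the small ring and away from all four of these atoms.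

Which bonds change? O6-C4 breaks, and it is the one bond lost in this step. O6-C9 rises to a double bond, and this is the carbonyl of the aldehyde. C7-C4 rises to a double bond, drawn trans in the product, with the benzene ring and C9 on opposite sides. C9-C7 drops to a single bond.

What stays as it was? The list above takes in all four bonds of the small ring and nothing outside it. The benzene ring and the cyano group are drawn alike at both ends, and each hydrogen stays on its carbon. In the product, double and single bonds alternate along the chain from the benzene ring through C4, C7 and C9 to O6.

Where on the path between these two structures does the saddle point stand?

How far a bond has come means the share that it has made of its change in Wiberg bond order between the path's two ends; energies are electronic, at B3LYP-D3(BJ)/def2-SVP, in the gas phase, counted from the minimum at the reactant end of the path. The step has a barrier of 18.1 kcal/mol and a reaction energy of -32.3 kcal/mol. The saddle point in numbers: O6-C4 1.97 Å (bond order 0.51). At the saddle point the breaking bond has come 48% of its way; its class, 209 steps computed alike, has a median of 48%, with eight of ten from 45% to 57%: this step lies inside that span. Cut in two at their median reaction energy, -27.6 kcal/mol, these steps part so: the more downhill half has its saddle points at a median of 48%, the other half at 50%: 2 points apart, the more downhill half the less far along, but step by step the tie is weak (a correlation of +0.23 between reaction energy and progress; under +0.50): in this class the two halves do not part clearly; this step is of the more downhill half. Its class beside two others computed alike, in the order of their median reaction energies; each gives that median and the median of how far the bonds have come at the saddle points: a Diels-Alder reaction with an alkyne as the dienophile, 78 steps: -54.9 kcal/mol, 29%; this step's class, 209 steps: -27.6 kcal/mol, 48%; an electrocyclic ring opening of a cyclobutenone to a vinylketene, 632 steps: -1.5 kcal/mol, 59%. On a next step of this step's class allow for 9 points to either side of the class's median: eight of ten or more of its steps lie within that.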